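`N[C:3](=O)[C:9](=[O:5])[CH:7]=[C:8](N)N>>N[C:3](=O)[C:8](N)(N)[CH:7]=[C:9]=[O:5]` Of the three places along this path, at which is the carbonyl carbon of the primary amide group most negative?

As drawn, the reactant joins a primary amide to a ketone carbonyl, which is followed by an alkene whose outer carbon bears two amino groups. In the product the amide sits on that diamino carbon, and the former ketone has become a ketene. C3-C8 forms and C3-C9 breaks.

In e, and in the order reactant end of the path, transition state, product end, the labelled atoms bear these IAO charges, at B3LYP-D3(BJ)/def2-SVP: C3 0.39, 0.16, 0.39; C9 0.27, 0.38, 0.41; C7 -0.35, -0.40, -0.39; C8 0.29, 0.32, 0.21; O5 -0.49, -0.34, -0.27. C3 is the carbonyl carbon of the migrating amide group, and C3 is more negative at the transition state than at either end of the path: by 0.23 e than at the reactant end, by 0.23 e than at the product end. O5 is the oxygen of the ketone carbonyl, drawn in the product as the ketene oxygen; among the labelled atoms O5 has become more positive by 0.15 e on the way to the transition state, more than any other.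

Bond by bond, the Wiberg order (IAO basis, at B3LYP-D3(BJ)/def2-SVP) at the reactant end of the path, the transition state, the product end: C3-C8 0.00, 0.28, 0.88; C3-C9 0.90, 0.19, 0.00; C9-C7 1.26, 1.63, 1.72; C9-O5 1.63, 1.90, 2.05; C8-C7 1.37, 1.01, 0.96. C3-C9 ties the amide carbon to the ketone carbon, C3-C8 ties it to the diamino carbon, and among the bonds that form or break the one furthest along at the transition state is C3-C9, which breaks, at 79% of its change in bond order; the one least far along is C3-C8, which forms, at 32%. Over the bonds that form or break (C3-C8 and C3-C9), and not over those that only change their order, the synchronicity at the transition state comes to 0.57; at 1 all of them would have gone through the same share of their change in bond order. Added up over the changing bonds that end at one atom, the Wiberg orders at the reactant end of the path, at the transition state and at the product end come to: C3 (C3-C8 and C3-C9): 0.90, 0.47, 0.88, lowest at the transition state. Of every 100 labelled atoms, in the steps computed for this set as this one was, that have two or more changing bonds and are more negative at the transition state than at either end of the path, the sum of these bonds' orders is lowest at the transition state, by 0.10 or more against both ends, in 95, neither lowest nor highest by that much in 5, and highest in 0; C3 is one of the 95 with the lowest sum at the transition state. For the passage of the amide group from C9 to C8 the calculation gives a barrier of 67.5 kcal/mol in electronic energy above the minimum at the reactant end of the path at ωB97M-V/def2-TZVP//B3LYP-D3(BJ)/def2-SVP in the gas phase.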